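Bonds first, then, for the step you asked about: `O=C1CO[C@]2(C=CC(=[O:4])[C@H]3C[C@H]32)N1Cc1ccc[c:7]([Br:6])c1.[Cu:3]<-1(<-[NH:1](CC[NH:2]1C)C)[N:8]1C(=[O:5])CCC1>>[Cu:3]<-1([N:8]2C(CCC2)=[O:5])([c:7]2cccc(c2)CN2C(=O)CO[C@]32[C@H]2[C@@H](C(C=C3)=[O:4])C2)(<-[NH:2](CC[NH:1]1C)C)[Br:6]`. As the drawing has it, Cu3-C7 and Cu3-Br6 form, and C7-Br6 breaks. The step is the cleavage of an aryl-halogen bond at a neutral copper complex, an oxidative addition. The ligands on Cu3 at the start include dimethylethylenediamine and a deprotonated pyrrolidinone. OrbMol v2 (a neural network potential) gave the coordinates and energies.

Now read the drawing atom by atom. Cu3 holds N8, the ring nitrogen of a five-membered lactam whose carbonyl oxygen is O5, and it holds both nitrogens of the diamine, each carrying one of the hydrogens H1 and H2. C7 is a carbon of a benzene ring and holds Br6. A methylene group joins that benzene ring to the nitrogen of a second five-membered ring, which also contains a ring oxygen and a carbonyl group. That ring shares its spiro carbon with a six-membered ring, and this one carries a carbon-carbon double bond, the ketone oxygen O4 and a fused three-membered ring. At the end, Cu3 holds C7 and Br6 together with N8 and both diamine nitrogens.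

The drawing leaves several things open. How do the partners lie at the start? At the start the two drawn molecules form a single complex. At the start the aryl halide lies beside the complex and is not bound to Cu3, so the barrier holds its whole approach. Which spin state was followed? All three points were computed with paired spins, as a singlet.

What happens to the bonds around the metal along the way? At the saddle point C7-Br6 comes to 2.28 Å; it is 1.90 Å at the start and 2.97 Å at the end. Cu3-C7 goes from 2.01 Å at the saddle point to 1.90 Å at the end. Cu3-Br6 is 2.35 Å both at the saddle point and at the end. Cu3-N8 goes from 1.98 Å in the transition structure to 1.90 Å at the end. At the transition state the angle C7-Cu3-Br6 is 63°, at the end 88°, and at the transition state the angle N8-Cu3-C7 is 92°, at the end 81°.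

Do H1 and H2 reach an oxygen? At the start the contact H1···O5 is 4.0 Å, at the saddle point 1.9 Å, at the end 1.9 Å. H2···O4 reads 6.9 Å at the transition state, against 2.3 Å at the start and 7.2 Å at the end.

Last come the energies. OrbMol v2 aims to copy ωB97M-V/def2-TZVPD; a small network taught at that level on similar steps corrected the electronic energies. Zero-point energy is left out of the electronic energies. Values are gas-phase electronic energy, counted from the first minimum. The step needs a 21.1 kcal/mol barrier. Only one starting arrangement and conformer of the partners was followed. The step ends 13.4 kcal/mol above its start, which leaves 7.7 kcal/mol for the reverse step. The other steps of the cycle were not calculated. Copper holds one nitrogen of the chelating ligand only loosely at the end of this step.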